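Two bonds have to break in `COC(=O)CC[C@@:2]1([O:4]C)[N:3]=[N:6]1>>COC(=O)CC[C:2][O:4]C.[N:3]#[N:6]`, C2-N3 and C2-N6, and no bond between previously unconnected atoms has to be made. As drawn, from left to right, this step is a loss of dinitrogen from a diazirine to a carbene. On the left stands a single molecule, `COC(=O)CC[C:2]1([O:4]C)[N:3]=[N:6]1`, whose three-membered ring consists of C2, N3 and N6. In that ring, N3 and N6 are joined by a double bond, and each of them is bonded to C2 by a single bond. Neither nitrogen carries a substituent. C2 is the one carbon of the ring, and it bears two substituents outside the ring: a methoxy group, attached through O4, and a chain of two methylene units that ends in a methyl ester. On the right stand two separate molecules. One is the carbene `C[O:4][C:2]CCC(=O)OC`, in which C2 has two bonded neighbours, O4 and the adjacent methylene carbon of the chain, and is bonded to neither nitrogen. The other is dinitrogen, `[N:3]#[N:6]`, made up of N3 and N6 joined by a triple bond. Electronic energies in the gas phase are used throughout; only the level of the energy changes: the geometries are those of B3LYP-D3(BJ)/def2-SVP; each reaction energy is taken between the separate, relaxed molecules of the two sides. For this step the calculation gives a reaction energy of -6.0 kcal/mol at B3LYP/def2-SVP and of -1.8 kcal/mol at B3LYP-D3(BJ)/def2-SVP; that is a shift of +4.2 kcal/mol. Over 107 counted steps of this class, the median shift is +3.3 kcal/mol and eight of ten fall between +2.5 kcal/mol and +4.5 kcal/mol; this step, one of those counted, lies inside that span. For a further step of this class, add 3.3 kcal/mol to the value at B3LYP/def2-SVP, and the result estimates its reaction energy at B3LYP-D3(BJ)/def2-SVP, allowing 1.2 kcal/mol (how far the span above reaches from its median); that margin is on the change of level alone. This step by the rule: -6.0 kcal/mol plus 3.3 kcal/mol comes to -2.7 kcal/mol; at B3LYP-D3(BJ)/def2-SVP the calculation gives -1.8 kcal/mol, 0.9 kcal/mol away, inside the margin. This step's reaction energy is better taken from ωB97M-V/def2-TZVP, which on the same geometries gives -8.5 kcal/mol.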